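Student: If I quote a barrier for this rearrangement, how much does the number depend on the level I name with it?

Tutor: Let us begin with the molecule, `Fc1ccc(/[CH:4]=[CH:2]\[O:8][CH2:7][CH:5]=[CH2:3])cc1`. A para-fluorophenyl ring sits on C4. C4 is joined to C2 by a double bond, and C2 carries the ether oxygen O8. On the other side of O8 comes the methylene carbon C7, then C5, then the terminal methylene carbon C3, with a double bond between C5 and C3. So six atoms stand in a chain, a double bond at each end of it and the oxygen in the middle.

Now the product, `Fc1ccc([C@H:4]([CH2:3][CH:5]=[CH2:7])[CH:2]=[O:8])cc1`. C4 still bears the aryl ring, but it has become a stereocentre with an aldehyde group and an allyl group on it. Reading the two drawings side by side, C4-C3 forms and O8-C7 breaks. C2-O8 rises to a double bond, and so does C7-C5. C4-C2 drops to a single bond, and C5-C3 does likewise. At the saddle point the reacting atoms form a ring of six atoms, in a boat shape.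

The saddle point and the minima on both sides of it were optimised at B3LYP-D3(BJ)/def2-SVP in the gas phase. Every other level is a single point on those geometries. What does going from the geometry's own level to each of the others do to the barrier? And how high is the barrier at each of them?

One convention before any energy: what follows is electronic energy at B3LYP-D3(BJ)/def2-SVP in the gas phase wherever nothing else is named, with each barrier counted from the reactant at its lowest located minimum.

The shifts come ahead of the barriers. I take the levels by name, beginning with the relative of the geometry's own level: set against B3LYP-D3(BJ)/def2-SVP, B3LYP/6-31G(d)//B3LYP-D3(BJ)/def2-SVP raises the barrier, counted from the reactant at its lowest located minimum, by 2.6 kcal/mol, both in electronic energy in the gas phase. Next in line, set against B3LYP-D3(BJ)/def2-SVP, PBE0-D3(BJ)/def2-SVP//B3LYP-D3(BJ)/def2-SVP raises the barrier, counted from the reactant at its lowest located minimum, by 4.2 kcal/mol, both in electronic energy in the gas phase. For the third level, set against B3LYP-D3(BJ)/def2-SVP, M06-2X/6-311+G(d,p)//B3LYP-D3(BJ)/def2-SVP raises the barrier, counted from the reactant at its lowest located minimum, by 7.3 kcal/mol, both in electronic energy in the gas phase. The last two levels share a name and differ in basis set. With the first basis set, set against B3LYP-D3(BJ)/def2-SVP, ωB97X-D/def2-SVP//B3LYP-D3(BJ)/def2-SVP raises the barrier, counted from the reactant at its lowest located minimum, by 8.0 kcal/mol, both in electronic energy in the gas phase. With the second, set against B3LYP-D3(BJ)/def2-SVP, ωB97X-D/def2-TZVP//B3LYP-D3(BJ)/def2-SVP raises the barrier, counted from the reactant at its lowest located minimum, by 6.7 kcal/mol, both in electronic energy in the gas phase.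

Now the barriers themselves, in the same order. The starting value, at the geometry's own level, is a barrier of 28.3 kcal/mol in electronic energy above the reactant at its lowest located minimum at B3LYP-D3(BJ)/def2-SVP in the gas phase. The single point that comes next yields a barrier of 30.9 kcal/mol in electronic energy above the reactant at its lowest located minimum at B3LYP/6-31G(d)//B3LYP-D3(BJ)/def2-SVP in the gas phase. Then we have a barrier of 32.6 kcal/mol in electronic energy above the reactant at its lowest located minimum at PBE0-D3(BJ)/def2-SVP//B3LYP-D3(BJ)/def2-SVP in the gas phase. After that stands a barrier of 35.6 kcal/mol in electronic energy above the reactant at its lowest located minimum at M06-2X/6-311+G(d,p)//B3LYP-D3(BJ)/def2-SVP in the gas phase. For the pair that remains, the calculation finds a barrier of 36.3 kcal/mol in electronic energy above the reactant at its lowest located minimum at ωB97X-D/def2-SVP//B3LYP-D3(BJ)/def2-SVP in the gas phase and a barrier of 35.0 kcal/mol in electronic energy above the reactant at its lowest located minimum at ωB97X-D/def2-TZVP//B3LYP-D3(BJ)/def2-SVP in the gas phase.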